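Look with me at what sits on the reacting atoms in `C[Si](C)(C)O[C:9](=[CH2:7])[CH2:4][O:3][S@:2](C)=O>>C[Si](C)(C)O[C:9]([CH2:7][S@@:2](C)(=O)=[O:3])=[CH2:4]`. C9 carries the trimethylsilyloxy group and stands between two methylene carbons, C7 and C4. C4 holds O3, and O3 links it to S2, which also bears a methyl group and an oxo oxygen. C7 starts out bare of any sulfur. What must change? C7-S2 forms. C4-O3 breaks. C9-C4 rises to a double bond. C7-C9 drops to a single bond. O3-S2 rises to a double bond. At the transition state the reacting atoms form a ring of five atoms. As drawn, from left to right, this step is a [2,3] rearrangement of an allyl sulfinate to an allyl sulfone.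

So how high is the barrier? And which of the numbers for this one saddle point do you call the barrier? How far does the figure move with the kind of energy, and how far with the level on the same geometries? Energies are given in electronic energy at ωB97M-V/def2-TZVP//B3LYP-D3(BJ)/def2-SVP in the gas phase, unless something else is named, and a barrier is counted from the reactant at its lowest located minimum. For this saddle point the calculation finds a 41.4 kcal/mol barrier at ωB97M-V/def2-TZVP//B3LYP-D3(BJ)/def2-SVP in the gas phase, in electronic energy, above the reactant at its lowest located minimum.

Now walk through the kinds of energy. With zero-point energy you get a 39.8 kcal/mol barrier at ωB97M-V/def2-TZVP//B3LYP-D3(BJ)/def2-SVP in the gas phase, in electronic energy with zero-point energy, above the reactant at its lowest located minimum. What is an enthalpy of activation? It is the heat taken up per mole at constant pressure on the way from the reactant to the transition state. Here the computed value is a 39.6 kcal/mol barrier at ωB97M-V/def2-TZVP//B3LYP-D3(BJ)/def2-SVP in the gas phase, in enthalpy, above the reactant at its lowest located minimum. Free energy comes next, and the harmonic treatment yields a 40.4 kcal/mol barrier at ωB97M-V/def2-TZVP//B3LYP-D3(BJ)/def2-SVP in the gas phase, in free energy (harmonic, 1 atm), above the reactant at its lowest located minimum. Treat the low modes differently and you have a 40.2 kcal/mol barrier at ωB97M-V/def2-TZVP//B3LYP-D3(BJ)/def2-SVP in the gas phase, in free energy (low modes after Grimme, 1 atm), above the reactant at its lowest located minimum. And the standard state? Changing it, you read a 40.4 kcal/mol barrier at ωB97M-V/def2-TZVP//B3LYP-D3(BJ)/def2-SVP in the gas phase, in free energy (harmonic, 1 M), above the reactant at its lowest located minimum, and with the low modes treated as before, a 40.2 kcal/mol barrier at ωB97M-V/def2-TZVP//B3LYP-D3(BJ)/def2-SVP in the gas phase, in free energy (low modes after Grimme, 1 M), above the reactant at its lowest located minimum.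

Now keep the structures and change the level. One set of structures, the saddle point and the minima on both sides as optimised at B3LYP-D3(BJ)/def2-SVP, gives a barrier in electronic energy above the reactant at its lowest located minimum in the gas phase of 38.4 kcal/mol at B3LYP-D3(BJ)/def2-SVP, 38.3 kcal/mol at B3LYP/6-31G(d), 42.8 kcal/mol at M06-2X/def2-TZVP and 41.4 kcal/mol at ωB97M-V/def2-TZVP. How far does each move from the geometry's own level? Set against B3LYP-D3(BJ)/def2-SVP, B3LYP/6-31G(d)//B3LYP-D3(BJ)/def2-SVP moves the barrier, counted from the reactant at its lowest located minimum, by 0.1 kcal/mol, which counts as about the same, both in electronic energy in the gas phase. Set against B3LYP-D3(BJ)/def2-SVP, M06-2X/def2-TZVP//B3LYP-D3(BJ)/def2-SVP raises the barrier, counted from the reactant at its lowest located minimum, by 4.4 kcal/mol, both in electronic energy in the gas phase.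

Where does the step lead? One calculation returns a reaction energy of 4.2 kcal/mol at B3LYP-D3(BJ)/def2-SVP in the gas phase, in electronic energy, between the minima at the two ends of the path. Another returns a reaction energy of -10.0 kcal/mol at ωB97M-V/def2-TZVP//B3LYP-D3(BJ)/def2-SVP in the gas phase, in electronic energy, between the minima at the two ends of the path.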